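Question: what do the two molecules of this step become, and which bonds change between their labelled atoms?

Answer: in `C[C:8](=[CH2:7])[CH:2]=[O:5].C1C[CH:4]=[CH:9]O1>>C[C:8]1=[CH:2][O:5][C@@H:4]2CCO[C@@H:9]2[CH2:7]1`, a methyl group sits on C8, which stands between the terminal methylene carbon C7 and the aldehyde carbon C2, and O5 is the aldehyde oxygen on C2. In the other molecule, C9 carries the ring oxygen, C4 carries a ring methylene group, and each of these two alkene carbons has one hydrogen.

As drawn, from left to right, this step is a hetero-Diels-Alder reaction of a heterodiene with an alkene.

The first molecule, `[CH2:7]=[C:8](C)[CH:2]=[O:5]`, is an unsaturated aldehyde, and C7, C8, C2 and O5 make up its heterodiene chain. The second, `[CH:4]1=[CH:9]OCC1`, is a five-membered cyclic enol ether, and its C9-C4 double bond is the alkene. The product, `C[C:8]1=[CH:2][O:5][C@@H:4]2CCO[C@@H:9]2[CH2:7]1`, is a single bicyclic molecule: a new six-membered ring shares C9-C4 with the five-membered ring of the ether. Two bonds form: C7-C9 joins the methylene end of the chain to the carbon that bears the ring oxygen, and O5-C4 joins the aldehyde oxygen to the other alkene carbon. C7-C8, C2-O5 and C9-C4 each drop to a single bond, and C8-C2 rises to a double bond. In the product, C4 and C9 are stereocentres, each bonded to one oxygen.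

The two levels differ in how the energy is computed, not in the structures: the geometries are those of B3LYP-D3(BJ)/def2-SVP; each reaction energy is taken between the separate, relaxed molecules of the two sides; the comparison is of electronic energies in the gas phase. This step's reaction energy is -22.6 kcal/mol at B3LYP/def2-SVP and -29.1 kcal/mol at B3LYP-D3(BJ)/def2-SVP: the reaction energy shifts by -6.5 kcal/mol. For this class (174 counted steps), shifts run from -8.8 kcal/mol to -5.6 kcal/mol in eight cases of ten, with a median of -6.8 kcal/mol; this step, one of those counted, lies inside that span. With a further step of this class in hand, take 6.8 kcal/mol off its reaction energy at B3LYP/def2-SVP to estimate the one at B3LYP-D3(BJ)/def2-SVP, give or take 2.0 kcal/mol, that span's farthest reach from its median; the margin is on the shift between the two levels alone, not on how accurate either level is. This step by the rule: -22.6 kcal/mol less 6.8 kcal/mol comes to -29.4 kcal/mol; the calculation at B3LYP-D3(BJ)/def2-SVP has -29.1 kcal/mol; the difference, 0.3 kcal/mol, is inside the margin.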